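The bonds to make and break in `CCC/[N:7]=[C:4](\C)[N:1]=[N+:3]=[N-:2]>>CCC[n:7]1[c:4](C)[n:1][n:3][n:2]1` are quickly listed: N7-N2 is the one bond that forms, and no bond breaks outright. As a synthetic chemist I read the left side as an imidoyl azide. C4 carries a methyl group, is double-bonded to N7, and holds the azide group through N1. N7 carries a propyl group. The azide chain runs N1, N3, N2, with the plus charge drawn on N3 and the minus charge on N2. The propyl group and the methyl group are drawn on the same side of N7-C4, which puts the azide group opposite the propyl group.

Now follow the atoms round. N7, C4, N1, N3 and N2 make a chain of five, and joining its two ends closes a five-membered ring. That ring is the tetrazole on the right, with the propyl group on N7 and the methyl group on C4. Nothing leaves and nothing comes in, so the product is an isomer of the reactant, and no second reagent appears on the page. The formal charges of the azide group are gone from the drawing of the product.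

Joining N7 to N2 is not the whole of the bookkeeping. C4-N1, a single bond on the left, gains double-bond character. N7-C4, N1-N3 and N3-N2, all drawn double on the left, end as ring bonds of the tetrazole. The bonds to the propyl and methyl groups stay off the list of changes, and every bond on that list lies among the five ring atoms. How high is the pass between the azide and the tetrazole?

Energies are electronic, at B3LYP-D3(BJ)/def2-SVP; the barrier is counted from the minimum at the reactant end of the path; each number in a solvent rests on single points at the gas-phase geometries and is set against the gas phase; 0.5 kcal/mol or less counts as about the same. The calculation gives this step a barrier of 13.3 kcal/mol in the gas phase. The conductor-like model lowers the barrier by 1.0 kcal/mol in acetonitrile and lowers it by 0.5 kcal/mol in toluene: the second counts as about the same as in the gas phase. SMD lowers the barrier by 1.5 kcal/mol in acetonitrile and lowers it by 0.9 kcal/mol in toluene. For each solvent the two continuum models, the conductor-like one and SMD, give barriers within 0.5 kcal/mol of each other. By charge is meant the IAO charge. The labelled atoms are N7 and C4 of the imine unit and N1, N3 and N2 of the azide group, and the bonds changing at them are N7-N2, which forms, C4-N1, which gains double-bond character, and N7-C4, N1-N3 and N3-N2, which end as ring bonds. The labelled atoms bear 0.24 e less charge, whatever its sign, at the transition state than at the reactant end of the path. Take the 7,221 steps computed alike whose labelled atoms bear over 0.10 e less charge, signs aside, at the transition state: in every 100 of them acetonitrile in the conductor-like model lowers the barrier in 31, leaves it about the same in 37 and raises it in 32; this step is among the 31 with the lower barrier; in SMD acetonitrile lowers this step's barrier.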